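How far along its path does the saddle point of this step lie, and where does that stand among steps of its kind?

Let us begin with the bonds that have to be made and broken, all of which can be read from the reaction as drawn: `CO[CH:4]=[C:3]=O.CC(F)=[C:2]=[O:9]>>CO[C@H:4]1[C:3](=O)[O:9]/[C:2]1=C(\C)F`. The step drawn here, read from left to right, is a [2+2] cycloaddition of two ketenes to a 4-alkylidene beta-lactone (the diketene type).

Take the two partners in turn. The molecule `CO[CH:4]=[C:3]=O` is a ketene whose end carbon, C4, carries a hydrogen and a methoxy group. C4 is double-bonded to the central carbon C3, and C3 is double-bonded to an oxygen that bears no label. I will call this one the methoxy ketene. The molecule `CC(F)=[C:2]=[O:9]` is a ketene as well, and I will call it the fluoro ketene. Its central carbon is C2, and the oxygen on C2 is O9. Its end carbon bears no label and carries a fluorine and a methyl group.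

Now the changes. Two new bonds form. C4-C2 joins the end carbon of the methoxy ketene to the central carbon of the fluoro ketene. C3-O9 joins the central carbon of the methoxy ketene to the oxygen of the fluoro ketene. C4-C3 drops to a single bond, and C2-O9 drops to a single bond. Both remain in the product as ring bonds.

Go round the ring in `CO[C@H:4]1[C:3](=O)[O:9]/[C:2]1=C(\C)F`: C4 is bonded to C3, C3 to O9, O9 to C2, and C2 back to C4, so a four-membered ring closes.

Then look at what each of these atoms bears. C4 keeps its hydrogen and its methoxy group, so the methoxy oxygen sits directly on a carbon of the new ring. With C3 and C2 as its other neighbours, C4 is a stereocentre, drawn with one defined configuration. C3 keeps its oxygen, which is now the carbonyl oxygen of the lactone. O9 is the ring oxygen, standing between C3 and C2. C2 keeps its double bond to the carbon that carries the fluorine and the methyl group, and that double bond now stands outside the ring, drawn with a defined geometry.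

Counted from the complex of the two partners, the energies are electronic, at B3LYP-D3(BJ)/def2-SVP in the gas phase; how far a bond has come is measured by the share made of its change in Wiberg bond order from end to end of the path. 8.3 kcal/mol is the barrier, -45.4 kcal/mol the reaction energy. At the saddle point C4-C2 measures 2.06 Å (bond order 0.33) and C3-O9 measures 2.41 Å (bond order 0.12). There the two forming bonds have come 23% of their way on the mean; in its class, 251 steps computed alike, the median is 33% and eight of ten lie between 26% and 44%: this step lies under the lower end of that span. Cut in two at their median reaction energy, -30.8 kcal/mol, these steps part so: the more downhill half has its saddle points at a median of 28%, the other half at 39%: in this class the bonds have come less far at the saddle points of the more downhill steps; this step is of the more downhill half. Taken class by class, 87 classes computed alike: the classes' saddle points lie at a median of 27% in the third with the most downhill median reaction energies (-107.9 kcal/mol to -31.5 kcal/mol), 39% in the middle third, 51% in the third at the uphill end (-9.5 kcal/mol to +39.7 kcal/mol); this step's class, at -30.8 kcal/mol, belongs to the middle third; for related steps textbooks know this direction, the more downhill the earlier the saddle point, as the Hammond postulate. Of every 100 steps of this step's class 97 have the bond in C4-C2's place further along at the saddle point, 0 the one in C3-O9's place, and in 3 the two are level or no call can be made; in this step C4-C2 is the further along. In this step's class the bonds have come within 11 points of the class's median in eight of ten or more of the steps: so much to allow for on a next step of the class; less far the more downhill that next step is.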